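The case concerns two additions of one alkyne, `C#CC`, to a ketene that carries an acyl group. For the cyclopentyl member the reaction is drawn as `C1CCC([C:3]([CH:4]=[C:7]=[O:5])=[O:9])C1.C[C:1]#[CH:2]>>C[c:1]1[c:7](=[O:5])[cH:4][c:3](C2CCCC2)[o:9][cH:2]1`. The trifluoromethyl member differs in one group and in nothing else, and its ketene is `[O:5]=[C:7]=[CH:4][C:3](=[O:9])C(F)(F)F`. The two new bonds are O9-C2 and C7-C1. The product `C[c:1]1[cH:2][o:9][c:3](C2CCCC2)[cH:4][c:7]1=[O:5]` carries a six-membered ring. Read around that ring of the product, the atoms run O9, C3, C4, C7, C1, C2. The varied group stands on C3, an atom that forms no new bond, directly next to O9, which forms one.

The forecaster reasoned that the reaction would depend on how well the ketene could accept electron density from the alkyne. A trifluoromethyl group on C3 was thought to pull electron density strongly and to lower the empty orbital of the conjugated system. A cyclopentyl group should act as a weak donor and raise that orbital. The forecaster reasoned that the group on C3 would act directly on the atom whose charge should change most along the path. The forecaster concluded that the trifluoromethyl member would have the lower barrier and guessed a size for the gap.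

The level is ωB97M-V/def2-TZVP//B3LYP-D3(BJ)/def2-SVP in the gas phase and the energies are given in electronic energy, unless something else is named; a barrier is counted from the separated molecules. The blind forecast that the trifluoromethyl member would have the lower barrier holds: the barrier in electronic energy above the separated molecules at ωB97M-V/def2-TZVP//B3LYP-D3(BJ)/def2-SVP in the gas phase for the cyclopentyl member, 25.8 kcal/mol, is higher than that for the trifluoromethyl member, 22.8 kcal/mol. On the size of the gap, the blind forecast of 4.0 kcal/mol for the gap by which the trifluoromethyl member would lie below the other, both barriers taken in electronic energy above the separated molecules at ωB97M-V/def2-TZVP//B3LYP-D3(BJ)/def2-SVP in the gas phase, came out 1.0 kcal/mol too large, which counts as a hit. In the calculation, the barrier in electronic energy above the separated molecules at ωB97M-V/def2-TZVP//B3LYP-D3(BJ)/def2-SVP in the gas phase of the trifluoromethyl member lies 3.0 kcal/mol below that of the cyclopentyl member.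

The transition states come next, beginning at O9, beside the varied group, and going on to the ketene carbon C7. The optimised structures have O9-C2 at 2.19 Å and C7-C1 at 2.14 Å at the transition state of the cyclopentyl member, and O9-C2 at 2.21 Å and C7-C1 at 2.08 Å at the transition state of the trifluoromethyl member. For the bond at the ketene carbon, C7-C1 at the transition state of the trifluoromethyl member, 2.08 Å, is shorter than that bond at the transition state of the cyclopentyl member, 2.14 Å. The bond orders are of Wiberg's kind, in the IAO basis, at B3LYP-D3(BJ)/def2-SVP. The two members are about the same in the O9-C2 distance, the share of its change in bond order that O9-C2 has made and the share of its change in bond order that C7-C1 has made, all at the transition state. Within the trifluoromethyl member, at the transition state of the trifluoromethyl member, O9-C2 is less advanced than C7-C1. As for the place of the saddle point on the path, the transition state is early in both members.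

The step ends at the product, and the reaction energy in electronic energy between the separate, relaxed molecules of the two sides at ωB97M-V/def2-TZVP//B3LYP-D3(BJ)/def2-SVP in the gas phase for the cyclopentyl member, -56.3 kcal/mol, and that for the trifluoromethyl member, -56.3 kcal/mol, are about the same. The final comparison returns to the barriers. The barrier in electronic energy above the separated molecules at B3LYP-D3(BJ)/def2-SVP in the gas phase for the cyclopentyl member, 18.1 kcal/mol, is higher than that for the trifluoromethyl member, 14.6 kcal/mol.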